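Let us start with what the forecaster could see, and what not. It had the two drawn structures, the reactant `c1ccc(O[C@@H:9]([CH:5]=[CH2:1])[O:8][C:2]#[N:6])cc1` and the product `c1ccc(O/[CH:9]=[CH:5]\[CH2:1][N:6]=[C:2]=[O:8])cc1`, the list of bonds that change, the method and the medium. It had no energy, no length and no bond order from any calculation. You are in the same position for the next few minutes, so read the drawing with me.

What does the drawing say? C9 carries three things that matter: the phenoxy oxygen, the vinyl group made of C5 and C1, and the cyanate oxygen O8. From O8 the chain goes on to C2 and ends at N6. Count round: N6, C2, O8, C9, C5, C1. The reacting atoms form a ring of six at the transition state. In the product N6-C1 is a new bond, and O8-C9 is lost. The cyanate group has become an isocyanate group, bound through nitrogen to the methylene end, with C2-N6 going from triple to double and C2-O8 from single to double. The double bond of the vinyl group now stands next to the phenoxy oxygen.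

How did the forecaster get from there to its guesses? The forecaster reasoned that the isocyanate side should be much more stable than the cyanate side. From that it inferred that the step would be strongly downhill, and that the transition state should therefore look more like the reactant than like the product. The forecaster argued that the phenoxy oxygen on C9 would support the carbon as the cyanate oxygen leaves. It expected this support to ease the cleavage and to keep the barrier down. The forecaster thought that C1 would be open to attack but would get no electronic help. Bond making at that end was expected to trail bond breaking. It therefore pictured O8-C9 stretched beyond a normal single bond, and it guessed that the gap between N6 and C1 would still be long.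

Now to the calculation, one item at a time, geometry first. Where does the breaking bond start? The optimised path has O8-C9 at 1.49 Å at the reactant end of the path. At the saddle point the same bond appears as O8-C9 at 2.11 Å at the transition state. For this length, the forecast of 2.05 Å for O8-C9 was 0.06 Å too short, which counts as a hit.

And the other end of the ring? There the optimised saddle point has N6-C1 at 2.63 Å, to be set against N6-C1 at 1.45 Å at the product end of the path. The blind forecast of 2.15 Å for N6-C1 at the transition state was 0.48 Å too short.

Lengths are one way of asking how far a bond has come; bond orders are another. A word on terms: by bond order is meant the Wiberg bond order in the IAO basis, by charge the IAO charge, at B3LYP-D3(BJ)/def2-SVP. Counted that way, O8-C9 stands at 67% of its change in bond order at the transition state, while N6-C1 stands at 12% of its change in bond order. You can also take the pair as one, and then on average the two forming and breaking bonds stand at 40% of their change in bond order. On where the saddle point lies along the path, the blind forecast that the transition state would be early holds: the saddle point is early.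

That leaves the height of the climb. You need the convention once: barriers are counted from the reactant at its lowest located minimum; unless something else is named they are given in free energy (low modes after Grimme, 1 M), in the gas phase, at ωB97M-V/def2-TZVP//B3LYP-D3(BJ)/def2-SVP. What lies on the far side? The computed balance is a reaction energy in free energy (low modes after Grimme, 1 M) between the separate, relaxed molecules of the two sides at ωB97M-V/def2-TZVP//B3LYP-D3(BJ)/def2-SVP in the gas phase that comes to -24.0 kcal/mol. For the climb itself the calculation gives a 14.4 kcal/mol barrier in free energy (low modes after Grimme, 1 M) above the reactant at its lowest located minimum at ωB97M-V/def2-TZVP//B3LYP-D3(BJ)/def2-SVP in the gas phase. Set beside that number, the blind forecast of 17.0 kcal/mol for the barrier in free energy (low modes after Grimme, 1 M) above the reactant at its lowest located minimum at ωB97M-V/def2-TZVP//B3LYP-D3(BJ)/def2-SVP in the gas phase was 2.6 kcal/mol too high.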